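`N#CC[C@@H:1]1[CH:3]=[CH:2][CH2:8][S@@:9](=O)[O:7]1`

Notes to self. C8-S9 and C1-O7 have to break, and nothing has to be made between atoms that start out unbonded. The reaction as drawn: `N#CC[C@@H:1]1[CH:3]=[CH:2][CH2:8][S@@:9](=O)[O:7]1>>N#CC/[CH:1]=[CH:3]/[CH:2]=[CH2:8].O=[S:9]=[O:7]`. The step drawn here, read from left to right, is a retro-hetero-Diels-Alder loss of sulfur dioxide from a sultine to a diene.

Reading the left side: the sultine `N#CC[C@@H:1]1[CH:3]=[CH:2][CH2:8][S@@:9](=O)[O:7]1` has a six-membered ring, running C1, C3, C2, C8, S9, O7 and back to C1. C1 is the ring carbon that holds O7 and carries the cyanomethyl group. C3 and C2 are the two carbons of the ring double bond. C8 is a methylene carbon between C2 and S9. S9 sits in the ring between C8 and O7 and carries a second oxygen outside the ring, drawn doubly bonded.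

Reading the right side: cutting C8-S9 and C1-O7 splits the ring into two parts, the carbon chain C1, C3, C2, C8 and the sulfur unit with S9 and O7. The chain comes out as the diene `C=C/C=C/CC#N`, the sulfur unit as `O=S=O`.

Bookkeeping of the drawing: C3-C1 rises to a double bond, C8-C2 rises to a double bond, C2-C3 drops to a single bond, and O7-S9 rises to a double bond. The cyanomethyl group stays on C1 and the outside oxygen stays on S9. So all six ring atoms are touched by some change of bonding.

Now the path, and the conventions for it: energies are given in electronic energy at B3LYP-D3(BJ)/def2-SVP in the gas phase, unless something else is named, and a barrier is counted from the minimum at the reactant end of the path. For the bonds, charges are IAO charges and bond orders are Wiberg bond orders in the IAO basis.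

The atoms to watch are C8, S9, C1 and O7. 23% into the stretch of the path in which the bonds change, the electronic energy at B3LYP-D3(BJ)/def2-SVP in the gas phase stands at 13.9 kcal/mol above the minimum at the reactant end of the path; C8-S9 is 2.16 Å long (bond order 0.63), C1-O7 is 1.66 Å long (0.75).

Where does the transition state lie? The transition state comes at 42% of the stretch of the path in which the bonds change. In the calculation the reacting atoms form a ring of six atoms at the transition state, and the shape is exo.

How high is that transition state? The path has a 21.0 kcal/mol barrier in electronic energy above the minimum at the reactant end of the path at B3LYP-D3(BJ)/def2-SVP in the gas phase. A second level gives a 27.1 kcal/mol barrier in electronic energy above the minimum at the reactant end of the path at ωB97M-V/def2-TZVP//B3LYP-D3(BJ)/def2-SVP in the gas phase.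

How far have the two breaking bonds changed there? The two breaking bonds have made 55% of their change in bond order at the transition state, on average: by that measure (under 40% early, over 60% late) it is central; where it lies on the way, in per cent of the stretch, is another measure. The path runs in one stage.

Now C8-S9 and C1-O7 again, on the other side of the transition state. 49% into the stretch of the path in which the bonds change, the electronic energy at B3LYP-D3(BJ)/def2-SVP in the gas phase stands at 20.5 kcal/mol above the minimum at the reactant end of the path; C8-S9 is 2.38 Å long (bond order 0.33), C1-O7 is 2.04 Å long (0.30).

The point at 49% of that stretch is not the path's end: its energy stands 11.2 kcal/mol above the minimum at the product end of the path. The step carries a 9.3 kcal/mol reaction energy in electronic energy between the minima at the two ends of the path at B3LYP-D3(BJ)/def2-SVP in the gas phase.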